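`CO[C:1](CCC/[CH:3]=[CH:8]/[CH:5]=[CH2:4])=[CH2:7]`

The bonds to be made are C4-C7 and C3-C1. In `[CH2:4]=[CH:5]/[CH:8]=[CH:3]/CCC[C:1](=[CH2:7])OC`, C4 is the methylene end of the diene C3-C8-C5-C4, and C7 is the methylene end of the double bond whose other carbon, C1, bears the methoxy group. A chain of three methylene groups links C1 to C3, so both new bonds form within one molecule. In the same step C5-C8 rises to a double bond, while C4-C5, C8-C3 and C7-C1 each drop to a single bond. No atom enters or leaves, so reactant and product are isomers. The product, `CO[C@@:1]12[CH2:7][CH2:4][CH:5]=[CH:8][C@H:3]1CCC2`, holds a six-membered ring of C1, C3, C8, C5, C4 and C7, and a five-membered ring of C1, C3 and the three methylene groups of the chain. C1 and C3 belong to both rings, and the methoxy group stays on C1.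

The saddle point of this step, of trans shape, and the minima on both sides were optimised at B3LYP-D3(BJ)/def2-SVP; each other level is a single point on those geometries. How high is the barrier at each level? What does each level give for the reaction energy? How far does each single point stand from the geometry's own level?

In what comes next, barriers are counted from the reactant at its lowest located minimum; unless something else is named they are given in electronic energy, in the gas phase, at B3LYP-D3(BJ)/def2-SVP. On this convention the step has a barrier in electronic energy above the reactant at its lowest located minimum at B3LYP-D3(BJ)/def2-SVP in the gas phase that comes to 28.2 kcal/mol. The first single point yields a barrier in electronic energy above the reactant at its lowest located minimum at B3LYP/def2-SVP//B3LYP-D3(BJ)/def2-SVP in the gas phase that comes to 34.6 kcal/mol. The second brings a barrier in electronic energy above the reactant at its lowest located minimum at ωB97X-D/6-311+G(d,p)//B3LYP-D3(BJ)/def2-SVP in the gas phase that comes to 33.3 kcal/mol. The third brings a barrier in electronic energy above the reactant at its lowest located minimum at ωB97X-D/def2-TZVP//B3LYP-D3(BJ)/def2-SVP in the gas phase that comes to 34.3 kcal/mol.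

Now the balance between the open chain and the two rings. The geometry's own level yields a -24.4 kcal/mol reaction energy in electronic energy between the separate, relaxed molecules of the two sides at B3LYP-D3(BJ)/def2-SVP in the gas phase. The first single point yields a -19.5 kcal/mol reaction energy in electronic energy between the separate, relaxed molecules of the two sides at B3LYP/def2-SVP//B3LYP-D3(BJ)/def2-SVP in the gas phase. From the second comes a -28.7 kcal/mol reaction energy in electronic energy between the separate, relaxed molecules of the two sides at ωB97X-D/6-311+G(d,p)//B3LYP-D3(BJ)/def2-SVP in the gas phase. From the third comes a -27.3 kcal/mol reaction energy in electronic energy between the separate, relaxed molecules of the two sides at ωB97X-D/def2-TZVP//B3LYP-D3(BJ)/def2-SVP in the gas phase.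

The barriers can now be placed beside one another, in the same sequence of levels. For the first single point, set against B3LYP-D3(BJ)/def2-SVP, B3LYP/def2-SVP//B3LYP-D3(BJ)/def2-SVP raises the barrier, counted from the reactant at its lowest located minimum, by 6.4 kcal/mol, both in electronic energy in the gas phase. For the second, set against B3LYP-D3(BJ)/def2-SVP, ωB97X-D/6-311+G(d,p)//B3LYP-D3(BJ)/def2-SVP raises the barrier, counted from the reactant at its lowest located minimum, by 5.1 kcal/mol, both in electronic energy in the gas phase. For the third, set against B3LYP-D3(BJ)/def2-SVP, ωB97X-D/def2-TZVP//B3LYP-D3(BJ)/def2-SVP raises the barrier, counted from the reactant at its lowest located minimum, by 6.1 kcal/mol, both in electronic energy in the gas phase.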